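Start with the groups on and next to the reacting atoms in `C[C@H:7]1[CH:1]=[C:8](C2CC2)[CH2:9][C:2]1=[O:6]>>C/[CH:7]=[CH:1]/[C:8](C1CC1)=[CH2:9].[C-:2]#[O+:6]`. As drawn, from left to right, this step is a cheletropic loss of carbon monoxide from a cyclic ketone to a diene.

The ketone is a ring of five carbons, and its carbonyl carbon C2 carries O6. On one side of C2 stands C7, a stereocentre that bears a methyl group and one hydrogen. On the other side stands C9, a methylene carbon with two hydrogens. The ring's one carbon-carbon double bond joins C1 and C8, with C7 attached to C1 and C9 attached to C8. C1 bears one hydrogen. C8 bears a cyclopropyl group, and none of the bonds of that three-membered ring is among those that change.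

Two bonds break: C7-C2 and C9-C2. Both are ring bonds to the carbonyl carbon, and with them gone C2 departs with O6 as carbon monoxide. C2-O6 rises to a triple bond, drawn with a formal negative charge on C2 and a formal positive charge on O6. The other four ring carbons, C7, C1, C8 and C9, now form an open chain. C7-C1 rises to a double bond, C8-C9 rises to a double bond, and C1-C8 drops to a single bond. C7 now bears its methyl group and one hydrogen, with the methyl group drawn trans to C8 across the new double bond. C9 is a terminal methylene, and C8 still bears the cyclopropyl group.

Geometries from B3LYP-D3(BJ)/def2-SVP; on them electronic energies in the gas phase, barriers from the reactant at its lowest located minimum. From B3LYP-D3(BJ)/def2-SVP to B3LYP-D3(BJ)/def2-TZVP this step's barrier goes from 52.8 kcal/mol to 49.1 kcal/mol: by -3.7 kcal/mol. Over 378 steps of the class, computed alike, that change has a median of -3.5 kcal/mol; its middle eight tenths run from -4.0 kcal/mol to -2.7 kcal/mol: this step lies inside that span. The barrier at B3LYP-D3(BJ)/def2-SVP with the class's median added came within 0.8 kcal/mol of the barrier at B3LYP-D3(BJ)/def2-TZVP in eight of ten or more of these steps: allow for as much on a next step of the class. On this step itself 52.8 kcal/mol with the median added gives 49.3 kcal/mol, 0.2 kcal/mol from the 49.1 kcal/mol at B3LYP-D3(BJ)/def2-TZVP: within that allowance.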